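The forecaster saw the two drawn molecules, the list of bonds that change, and the shape of the path, an s-cis arrangement with the reacting atoms in a ring of five. It saw no energy, no length and no bond order. The reaction as drawn is `[N-:8]=[N+:7]=[O:4].COC(=O)[C:3](OC(C)=O)=[CH2:2]>>COC(=O)[C@:3]1(OC(C)=O)[O:4][N:7]=[N:8][CH2:2]1`. To fix the names, partner A is `[N-:8]=[N+:7]=[O:4]`, which bears O4, N7 and N8, and partner B is `[CH2:2]=[C:3](OC(C)=O)C(=O)OC`, which bears C2 and C3. Two new bonds appear in the product: O4-C3 forms and N8-C2 forms, and with them a five-membered ring closes. C3 is the alkene carbon that carries both the methyl ester group and the acetoxy group. C2 is the plain methylene end.

The forecaster reasoned that the three-atom partner would be reluctant to react. It thought that bending this partner and pyramidalising the alkene carbons would have to be paid for ahead of any return from bonding. The forecaster argued that the ester group should make the methylene end the more accessible place for the terminal nitrogen. It reasoned that the acetoxy oxygen would partly offset that pull and would make C3 harder for the oxygen to reach. From this the forecaster expected the nitrogen-carbon contact to be the tighter of the two at the top of the path, and it expected the oxygen-carbon contact to be the longer one. The forecaster judged that the new ring would give back only a limited amount of energy, and it expected a barrier on the high side for a ring closure of this kind. It guessed that the transition state would sit midway in bond making.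

Now to the optimised saddle point, beginning with the geometry. On the oxygen side the structure has O4-C3 at 2.18 Å at the transition state. For this contact, the forecast of 2.35 Å for O4-C3 was 0.17 Å too long. On the nitrogen side the same structure has N8-C2 at 1.89 Å. The forecast of 2.10 Å for N8-C2 was 0.21 Å too long. For scale, the finished ring shows O4-C3 at 1.41 Å at the product end of the path and N8-C2 at 1.46 Å.

Lengths say where the atoms are; how much bonding there is needs another measure. In what comes next, the bond orders are of Wiberg's kind, in the IAO basis and the charges are IAO charges, at B3LYP-D3(BJ)/def2-SVP. By that measure, N8-C2 stands at 51% of its change in bond order at the transition state, and O4-C3 stands at 27% of its change in bond order. Across the pair, the two forming bonds have made 39% of their change in bond order on average. Where on the path the saddle point lies: the blind forecast that the transition state would be central does not hold: this is an early transition state.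

What does it cost to bring the two molecules into that shape? A convention is needed at this point: unless something else is named, an energy here is an electronic energy at ωB97M-V/def2-TZVP on geometries from B3LYP-D3(BJ)/def2-SVP in the gas phase, and a barrier is counted from the complex of the two partners. Splitting the climb from the free molecules into its parts, the 34.1 kcal/mol of electronic energy to distort partner A, the 11.5 kcal/mol of electronic energy to distort partner B and the electronic interaction energy of -21.9 kcal/mol between them add up to the barrier of 23.7 kcal/mol in electronic energy above the separated molecules at B3LYP-D3(BJ)/def2-SVP in the gas phase. Between the two shares of reshaping, the electronic distortion energy of partner B at B3LYP-D3(BJ)/def2-SVP in the gas phase, 11.5 kcal/mol, is smaller than that of partner A, 34.1 kcal/mol. At the far end of the path the calculation gives a reaction energy in electronic energy between the minima at the two ends of the path at ωB97M-V/def2-TZVP//B3LYP-D3(BJ)/def2-SVP in the gas phase that comes to -6.8 kcal/mol. The climb itself comes out as a barrier of 34.6 kcal/mol in electronic energy above the complex of the two partners at ωB97M-V/def2-TZVP//B3LYP-D3(BJ)/def2-SVP in the gas phase. On the height of that climb, the blind forecast of 27.0 kcal/mol for the barrier in electronic energy above the complex of the two partners at ωB97M-V/def2-TZVP//B3LYP-D3(BJ)/def2-SVP in the gas phase was 7.6 kcal/mol too low.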